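What does it take to make this step go, and how high is its barrier: `c12c(Cc3ccccc3N3O[C@@H](C[C@@H]13)C[N:6]1Cc3c(cccc3)C1)cccc2.C[CH2:8][Br:2]>>c1c2c(N3[C@@H](C[C@H](O3)C[N+:6]3([CH2:8]C)Cc4ccccc4C3)c3c(cccc3)C2)ccc1.[Br-:2]`?

Good question, and the drawing comes first. N6 carries three carbon groups: two methylene groups of a five-membered ring fused to a benzene ring, and the methylene group of the side chain. C8 carries a methyl group, two hydrogens and Br2. Both reactants are neutral as drawn. The step is a halide displacement at carbon by a tertiary amine. One bond forms, N6-C8, and one breaks, C8-Br2. On the product side N6 bears a formal positive charge and the bromine stands alone as bromide.

What could one say before any calculation? The forecaster reasoned that the neutral partners would build up separated charge with nothing outside to stabilize it. It argued that this should be the main source of the barrier. The forecaster argued that the five-membered ring would pin back two substituents of N6 and leave its lone pair fairly exposed. The forecaster thought that the methyl group on C8 would hinder backside attack. It reasoned that the transition state should carry much ionic character and lie late. The forecaster expected C8-Br2 to be strongly stretched there and N6-C8 to be well formed.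

Now to the calculation, with the outer pictures for scale. The bromoethane side shows C8-Br2 of length 1.96 Å at the reactant end of the path, and the product side shows an N6-C8 distance of 1.52 Å at the end of the path. Between those pictures stands the saddle point, with N6-C8 measuring 1.97 Å and C8-Br2 at 2.56 Å in the transition structure. For the forming bond, the guess of 2.03 Å for N6-C8 is 0.06 Å longer than the calculated value. The forecast of 2.50 Å for C8-Br2 is 0.06 Å shorter than the calculated value.

How far has each bond changed there? GFN2-xTB yielded charges and Wiberg bond orders. The saddle point shows an N6-C8 bond order of 0.38 in the transition structure and a C8-Br2 bond order of 0.50. N6, C8 and Br2 make an angle N6-C8-Br2 of 162° at the saddle. Which partner gives electrons? The substrate has given up charge at the saddle point, and the bromoethane has taken up charge at the saddle point.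

Finally, how large is the barrier? The origin of both geometries and energies is a neural network potential, OrbMol v2. The scale is gas-phase free energy (low modes treated after Grimme, at 298 K and 1 atm), from the complex of the two partners, unless noted. This step has a barrier that comes to 31.8 kcal/mol. The blind guess of 24.0 kcal/mol for the barrier lies 7.8 kcal/mol under the calculated value. The path was traced from one initial conformer. The potential imitates ωB97M-V in def2-TZVPD.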